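`O=CC[C:1](CC=O)=[O+:4][O-:8].[OH2:2]>>O=CC[C:1](CC=O)([O:4][OH:8])[OH:2]`

`O=CC[C:1](CC=O)=[O+:4][O-:8].C[OH:2]>>C[O:2][C:1](CC=O)(CC=O)[O:4][OH:8]`

Taken from left to right as drawn, the one reaction is an addition of the O-H bond of a single water or alcohol molecule across a carbonyl oxide, computed in the gas phase and so is the other.

The left-hand side of both reactions holds the same carbonyl oxide, in which C1 is doubly bonded to O4, O4 carries a positive formal charge, and O8, singly bonded to O4, carries a negative one. The partner on that side is where the two differ: the hydrogen member has water, with O2 bonded to H2 and to a second hydrogen, and the methyl member has methanol, with O2 bonded to H2 and to a methyl group. On the right-hand side each member has one neutral molecule, in which C1 bears both O2 and O4, and O8 bears the former H2. Two bonds are new there, C1-O2 and O8-H2; the O2-H2 bond is gone, and C1-O4 drops to a single bond. The one changed group is the group on O2: a hydrogen in the hydrogen member, a methyl group in the methyl member. On the left-hand side it sits on O2, an atom whose bonds change, beside H2. On the right-hand side it sits on the same atom, next to C1, which carries a hydroxy group in the hydrogen member and a methoxy group in the methyl member.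

Lower means further towards the negative; at 1.0 kcal/mol or less apart, two reaction energies are too close to call; the same structures, those optimised at B3LYP-D3(BJ)/def2-SVP, are used at both levels; only the level changes; the reaction energies stay electronic and in the gas phase; right-hand side less left-hand side, taken between the separate, relaxed molecules of the two sides: that is either member's reaction energy. For the reaction energy at B3LYP-D3(BJ)/def2-SVP the calculation returns -49.7 kcal/mol for the hydrogen member and -45.5 kcal/mol for the methyl member; the two differ by 4.2 kcal/mol, with the hydrogen member the lower. Taken at ωB97M-V/def2-TZVP, the reaction energy is -46.3 kcal/mol in the hydrogen member's case and -43.6 kcal/mol in the methyl member's; the two differ by 2.7 kcal/mol, with the hydrogen member the lower. The methyl member's reaction energy less the hydrogen member's equals the energy of an exchange on paper, in which the methyl member's reaction runs forwards and the hydrogen member's backwards. The hydrogen member's reaction energy shifts by +3.4 kcal/mol between B3LYP-D3(BJ)/def2-SVP and ωB97M-V/def2-TZVP; the methyl member's shifts by +1.9 kcal/mol; that takes the difference from +4.2 kcal/mol to +2.7 kcal/mol: a change of 1.5 kcal/mol. Within the class (132 counted pairs from 95 reactions), a reaction energy shifts by 1.4 kcal/mol in the median, a difference by 1.2 kcal/mol (sizes only); eight in ten differences change by 1.9 kcal/mol at most; 87 pairs can be ranked at B3LYP-D3(BJ)/def2-SVP, and at ωB97M-V/def2-TZVP the ranking is unchanged in 73, reversed in 1 and lost, as too close, in 13; that count includes this pair. For one more pair from the class, carry the difference at B3LYP-D3(BJ)/def2-SVP over unchanged; eight times out of ten the difference at ωB97M-V/def2-TZVP lies within 1.9 kcal/mol of that; the ranking is kept in 73 of 87 ranked pairs; one reaction energy alone shifts by 1.4 kcal/mol in the median, more than the 1.2 kcal/mol of a difference but short of double; the 1.9 kcal/mol reflects how the differences scatter, not how accurate either level is. This pair: a change of 1.5 kcal/mol in the difference, within the 1.9 kcal/mol that covers eight pairs in ten; the hydrogen member stays the lower member, at B3LYP-D3(BJ)/def2-SVP and at ωB97M-V/def2-TZVP.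

How often such an estimate holds was counted on some computed cases of the class; for further cases it may hold less often.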